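Put the reaction on the board, `[CH3:1][OH:7].COC(C/[CH:8]=[N:3]/C)OC>>[CH2:1]=[O:7].COC(C[CH2:8][NH:3]C)OC`, and start with what sits on the reacting atoms. On the left, C1 carries O7 and three hydrogens, among them H1, and O7 carries H7. What about the other molecule? N3 carries a methyl group and is joined to C8 by a double bond. C8 carries one hydrogen and a methylene group, and that methylene group leads on to a carbon with two methoxy groups.

Which bonds must change? H1 moves from C1 to C8, and H7 moves from O7 to N3. So H1-C1 and O7-H7 break, while H1-C8 and H7-N3 form. C1-O7 rises to a double bond, and C8-N3 drops to a single bond. The step drawn here, read from left to right, is an uncatalysed transfer of two hydrogens from an alcohol to an imine.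

What might you expect from these structures alone? The forecaster expected both transfers to be coupled through a single transition state, so the path should run in one stage. The forecaster reasoned that a basic N3 and a fairly acidic H7 would let the proton begin to shift early. It reasoned that O7 would then gain alkoxide character and N3 iminium character. It argued that C1 would become a better hydride donor and C8 a better hydride acceptor. It concluded that O7-H7 would change before H1-C1. The forecaster judged that the passage of the hydride through a nearly symmetric three-centre arrangement would be the costly motion and would fix the barrier. The forecaster expected the transition state to be central.

Now follow the path. Energies are given in electronic energy at B3LYP-D3(BJ)/def2-SVP in the gas phase, unless something else is named, and a barrier is counted from the complex of the two partners. Bond orders are Wiberg bond orders in the IAO basis.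

Keep your eye on H7 between O7 and N3. In the calculation, at 25% of the stretch of the path in which the bonds change the electronic energy at B3LYP-D3(BJ)/def2-SVP in the gas phase is 23.0 kcal/mol above the complex of the two partners, with H1-C8 at 1.72 Å (bond order 0.12), H7-N3 at 1.42 Å (0.26), H1-C1 at 1.14 Å (0.83), O7-H7 at 1.05 Å (0.62).

Where does the transition state lie? The transition state comes at 45% of the stretch of the path in which the bonds change. On its position, the blind forecast that the transition state would be central holds: the four forming and breaking bonds have made 51% of their change in bond order at the transition state, on average: by that measure (under 40% early, over 60% late) it is central; where it lies on the way, in per cent of the stretch, is another measure.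

How high is the climb to that point? The calculation gives a barrier in electronic energy above the complex of the two partners at ωB97M-V/def2-TZVP//B3LYP-D3(BJ)/def2-SVP in the gas phase that comes to 37.9 kcal/mol. Beside it stands a barrier in electronic energy above the complex of the two partners at B3LYP-D3(BJ)/def2-SVP in the gas phase that comes to 32.4 kcal/mol. The blind forecast of 38.0 kcal/mol for the barrier in electronic energy above the complex of the two partners at B3LYP-D3(BJ)/def2-SVP in the gas phase was 5.6 kcal/mol too high.

Take the two breaking bonds, O7-H7 and H1-C1. O7-H7 is half changed at 37% of the stretch of the path in which the bonds change. H1-C1 is half changed at 51% of that stretch. The blind forecast that O7-H7 would change before H1-C1 along the path has the numbers leaning for it: they put O7-H7 ahead, though not by enough on every measure for a firm call. The forecast that the path would run in one stage holds: along the path the bonds change in one stage.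

Now look at H1 between C1 and C8. Then at 93% of the stretch of the path in which the bonds change the electronic energy at B3LYP-D3(BJ)/def2-SVP in the gas phase is 13.5 kcal/mol above the complex of the two partners, with H1-C8 at 1.13 Å (bond order 0.85), H7-N3 at 1.02 Å (0.85), H1-C1 at 1.87 Å (0.08), O7-H7 at 1.80 Å (0.05). At 93% of that stretch the path is not yet at its end: the energy there lies 6.9 kcal/mol above the minimum at the product end of the path. The step carries a 6.6 kcal/mol reaction energy in electronic energy between the minima at the two ends of the path at B3LYP-D3(BJ)/def2-SVP in the gas phase.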